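A: On seeing `C1(=O)C(C)=C(O)C(C2=C1[C:2](=[CH:1][C@H](O2)c1ccccc1)[O:7][CH2:4][CH:9]=[CH2:8])(C)C>>[C@@H:1]1([C:2](=[O:7])C2C(=O)C(=C(C(C=2O[C@@H]1c1ccccc1)(C)C)O)C)[CH2:8][CH:9]=[CH2:4]`, the forecaster thought of a cyclic shift running from C1 through C2, O7, C4 and C9 to C8.

B: What do the drawings themselves show?

A: The step is a Claisen rearrangement of an allyl enol ether. In the reactant O7 links C2 to C4 of the allyl group, and C1 and C2 share a double bond. In the product C2 bears a ketone oxygen and C8 is bonded to C1. So C8-C1 forms and C4-O7 breaks, while C2-C1 and C8-C9 become single and O7-C2 and C9-C4 become double.

B: What did the forecaster make of the substituents?

A: The forecaster reasoned that conjugation of the enol ether with the ring ketone would polarise the breaking carbon-oxygen bond. It expected that conjugation to lower the barrier slightly.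

B: And on the other side?

A: The ring oxygen on the carbon beside C1 should withdraw a little electron density, and the phenyl group should hinder bond formation at C1. Those two influences were expected to raise the barrier slightly. The forecaster concluded that the barrier would sit slightly below that of the parent rearrangement.

B: What about the two changing bonds?

A: The forecaster expected an asynchronous transition state with bond breaking in front of bond making. It reasoned that the conjugation would help C4-O7 to stretch. It expected C8-C1 to stay long at the hindered centre.

B: Now the calculation. What stands behind its energies?

A: The origin of the energies and coordinates is OrbMol v2 (a neural network potential). Barriers count from the path's first minimum, in gas-phase electronic energy. A single starting conformer underlies the barrier.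

B: How high is the step?

A: The step has a barrier that comes to 29.4 kcal/mol. The blind forecast of 28.0 kcal/mol for the barrier lay 1.4 kcal/mol too low.

B: And the overall energy change?

A: For the whole step the calculation shows a reaction energy that comes to -20.5 kcal/mol from one end of the path to the other.

B: How far have the bonds changed at the saddle point?

A: The bond orders are of Wiberg's kind, computed with GFN2-xTB. Around O7 the computation shows O7-C2 with a bond order of 1.36 at the transition state and C2-C1 with a bond order of 1.39. The allyl unit has C9-C4 with a bond order of 1.36 and C8-C9 with a bond order of 1.52.

B: And the two bonds drawn as forming and breaking?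

A: Here the calculation shows C8-C1 with a bond order of 0.37 and C4-O7 with a bond order of 0.48.

B: Give me the lengths, beginning with the breaking bond.

A: The optimised structures have a C4-O7 length of 1.43 Å at the reactant end and C4-O7 measuring 1.84 Å at the saddle. The forecast of 2.03 Å for C4-O7 came out 0.19 Å too long.

B: And the forming bond?

A: Computed geometry gives C8-C1 at 1.54 Å in the path's last minimum, and then C8-C1 measuring 2.16 Å in the transition structure. The guess of 2.35 Å for C8-C1 lay 0.19 Å too long. The potential mimics ωB97M-V with def2-TZVPD. To match DFT on similar steps, the energy of the saddle point was lowered by three tenths of a kcal/mol.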